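Looking at `C/[CH:6]=[CH:1]\[NH2:5]` and `C[C:2](=[O:4])O`, the forecaster thought of an ene-like addition that would go in one step through a ring. The forecaster reasoned that the nitrogen lone pair would push electron density through C1 onto C6, and that C6 would then attack C2. It reasoned that N5 would hand H5 over to O4 during the same event. The forecaster pictured the atoms C2, C6, C1, N5, H5 and O4 as a six-membered ring at the saddle point.

For my own bookkeeping, here is what the drawn structures demand. C2-C6 forms. O4-H5 forms. N5-H5 breaks. C1-C6 drops to a single bond, N5-C1 rises to a double bond, and C2-O4 drops to a single bond. The product `[H]/[N:5]=[CH:1]/[CH:6](C)[C:2](C)(O)[OH:4]` has an imine at one end and a carbon with two hydroxyl groups at the other. On naming: partner A is `C/[CH:6]=[CH:1]\[NH2:5]`, which bears C1, N5, C6 and H5, and partner B is `C[C:2](=[O:4])O`, which bears C2 and O4.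

On the height of the barrier, the forecaster judged the acid to be a poor electrophile. It reasoned that the hydroxyl group on C2 would feed electron density into the carbonyl group and blunt C2, and that the carbon bearing two hydroxyl groups would be costly to make. The forecaster thought the enamine would be only a middling nucleophile, and that it would give up its conjugation on the way. The forecaster concluded that the reaction energy should lie near zero or somewhat above it, and that the transition state should therefore sit in the middle of the coordinate.

On geometry, the forecaster expected the carbon-carbon bond to be partly made at the saddle point, and guessed a C2-C6 distance on that reasoning. The forecaster pictured H5 roughly midway between N5 and O4, and expected it to lean toward the oxygen.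

Now the calculation. The geometry comes before any energy. The saddle point has the six-membered ring of reacting atoms, and the calculation gives C2-C6 at 1.91 Å and O4-H5 at 1.38 Å and N5-H5 at 1.16 Å at the transition state. H5 is still nearer the nitrogen, so the guess that it would lean toward the oxygen does not hold. For reference, the ends of the path show N5-H5 measuring 1.02 Å at the reactant end of the path, and then C2-C6 measuring 1.56 Å at the product end of the path and O4-H5 measuring 0.98 Å. The saddle point carries a single imaginary frequency of 865i cm-1. In that mode, O4-H5 makes up 61% of the stretching of the three forming and breaking bonds in the imaginary mode, while C2-C6 makes up 7% of the stretching of the three forming and breaking bonds in the imaginary mode.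

How far has each bond gone? A note on definitions: the bond orders are of Wiberg's kind, in the IAO basis and the charges are IAO charges, at B3LYP-D3(BJ)/def2-SVP. By that count, C2-C6 has made 60% of its change in bond order at the transition state, and O4-H5 has made 35% of its change in bond order. For the bond from nitrogen to hydrogen, N5-H5 has made 36% of its change in bond order. Across the set, on average the three forming and breaking bonds stand at 43% of their change in bond order. The calculation also gives a synchronicity of 0.82 at the transition state, and the path has a single stage. On charge flow, partner A has given up 0.30 e of charge at the transition state.

Then the energy, with the convention noted once: unless something else is named, an energy here is an electronic energy at ωB97M-V/def2-TZVP on geometries from B3LYP-D3(BJ)/def2-SVP in the gas phase, and a barrier is counted from the separated molecules. The calculation gives a 28.1 kcal/mol barrier in electronic energy above the separated molecules at ωB97M-V/def2-TZVP//B3LYP-D3(BJ)/def2-SVP in the gas phase. The cheaper level can be split into parts: the 35.2 kcal/mol of electronic energy to distort partner A, the 28.1 kcal/mol of electronic energy to distort partner B and the electronic interaction energy of -40.5 kcal/mol between them add up to the barrier of 22.8 kcal/mol in electronic energy above the separated molecules at B3LYP-D3(BJ)/def2-SVP in the gas phase.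

Verdicts, guess by guess. On the barrier: the blind forecast of 28.0 kcal/mol for the barrier in electronic energy above the separated molecules at ωB97M-V/def2-TZVP//B3LYP-D3(BJ)/def2-SVP in the gas phase came out 0.1 kcal/mol too low, which counts as a hit. On the carbon-carbon distance: the blind forecast of 2.10 Å for C2-C6 at the transition state came out 0.19 Å too long. On the proton's distance to oxygen: the forecast of 1.30 Å for O4-H5 came out 0.08 Å too short, which counts as a hit. On where the saddle point sits: the blind forecast that the transition state would be central holds: the transition state is central.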